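`[CH2:8]=[N+:7]=[N-:6].COB(OC)/[CH:1]=[CH:9]/C`

The reacting atoms form a ring of five atoms at the saddle point: C8, N7 and N6 from one partner, C1 and C9 from the other, in the reaction `[CH2:8]=[N+:7]=[N-:6].COB(OC)/[CH:1]=[CH:9]/C>>COB(OC)[C@@H:1]1[CH2:8][N:7]=[N:6][C@H:9]1C`. One partner is diazomethane, `[CH2:8]=[N+:7]=[N-:6]`, a chain of three heavy atoms: the methylene end C8, the central N7 with a formal positive charge, and the terminal N6 with a formal negative charge. The other partner is `C/[CH:9]=[CH:1]/B(OC)OC`, an alkene in which C1 bears a dimethoxyboryl group and C9 a methyl group, each carbon also carrying one hydrogen. The double bond C1-C9 is drawn with these two groups trans. The two ends of the three-atom chain are C8 and N6. C8 attaches to C1, the carbon bearing boron, and N6 attaches to C9, the carbon bearing the methyl group. Two bonds form in the same step, C8-C1 and N6-C9. C8-N7 drops to a single bond, and C1-C9 drops to a single bond. N7-N6 is drawn as a double bond on both sides of the arrow. The formal charges on N7 and N6 are gone in the product, `COB(OC)[C@@H:1]1[CH2:8][N:7]=[N:6][C@H:9]1C`, which is neutral at every atom as drawn. That product holds a five-membered ring of three carbons and two nitrogens. Going round this ring, the sequence is C1, C8, N7, N6, C9. The boron atom stands outside the ring on C1, with both methoxy groups still attached to it, and no bond at boron changes as drawn. C1 and C9 are both drawn as stereocentres in the product. How high is the barrier to this step?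

Each number in a solvent rests on single points at the gas-phase geometries, in electronic energy at B3LYP-D3(BJ)/def2-SVP, and is set against the gas phase; the barrier is counted from the complex of the two partners; up to 0.5 kcal/mol counts as about the same. The calculation gives the step a barrier of 16.7 kcal/mol in the gas phase. In acetonitrile the conductor-like model leaves the barrier unchanged to the tenth of a kcal/mol and SMD lowers it by 0.6 kcal/mol: the first counts as about the same as in the gas phase. In toluene the conductor-like model leaves the barrier unchanged to the tenth of a kcal/mol and SMD lowers it by 0.5 kcal/mol: both count as about the same as in the gas phase. Between the two solvents in the conductor-like model the barrier differs by 0.0 kcal/mol, which counts as about the same. The charges are IAO charges. The labelled atoms are C8, N7 and N6 of the diazomethane chain and C1 and C9 of the alkene, and the bonds that change at them are C8-C1, N6-C9, C8-N7, C1-C9 and N7-N6. The labelled atoms bear 0.29 e less charge, whatever its sign, at the transition state than at the reactant end of the path. Of every 100 steps computed alike whose labelled atoms bear over 0.10 e less charge, signs aside, at the transition state, acetonitrile in the conductor-like model lowers the barrier in 31, leaves it about the same in 36 and raises it in 33: this step is one of the 36 with about the same barrier; in SMD acetonitrile lowers this step's barrier.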